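`CC[C:7](C)=[N+:4]=[N-:3].CC(=O)O[CH:9]=[CH2:2]`

Two bonds have to be made: C7-C2 forms and N3-C9 forms. None is marked as breaking. The partners are the diazo compound `CC[C:7](C)=[N+:4]=[N-:3]` and the vinyl ester `CC(=O)O[CH:9]=[CH2:2]`. In the diazo compound C7 carries an ethyl and a methyl group and is drawn with a double bond to N4, which is joined in turn to the terminal N3. In the vinyl ester C9 bears the acetoxy oxygen and C2 is the methylene end of the double bond. Joining C7 to C2 and N3 to C9 closes a five-membered ring, giving `CC[C@@:7]1(C)[N:4]=[N:3][C@@H:9](OC(C)=O)[CH2:2]1`. In that drawing C7-N4 drops to a single bond, C2-C9 drops to a single bond, and the double bond now lies between the two nitrogen atoms.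

For somebody who wants to use such a result, the open questions are plain ones. How high is the climb from the two free molecules to the saddle point? How does that number differ when the same structures are handed to another level of theory? A word on conventions comes before any number: energies are given in electronic energy at B3LYP-D3(BJ)/def2-SVP in the gas phase, unless something else is named, and a barrier is counted from the separated molecules. The saddle point and the minima on both sides were optimised at B3LYP-D3(BJ)/def2-SVP, and every other level named below is a single point on those structures.

At the saddle point the calculation finds a barrier of 7.6 kcal/mol in electronic energy above the separated molecules at B3LYP-D3(BJ)/def2-SVP in the gas phase. The ring closure itself comes with a reaction energy of -36.5 kcal/mol in electronic energy between the separate, relaxed molecules of the two sides at B3LYP-D3(BJ)/def2-SVP in the gas phase. Keeping the name of the method and exchanging the basis set yields a barrier of 6.6 kcal/mol in electronic energy above the separated molecules at B3LYP-D3(BJ)/6-31G(d)//B3LYP-D3(BJ)/def2-SVP in the gas phase.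

Next in line is a barrier of 7.2 kcal/mol in electronic energy above the separated molecules at PBE0-D3(BJ)/def2-SVP//B3LYP-D3(BJ)/def2-SVP in the gas phase. As for the shift, set against B3LYP-D3(BJ)/def2-SVP, PBE0-D3(BJ)/def2-SVP//B3LYP-D3(BJ)/def2-SVP moves the barrier, counted from the separated molecules, by 0.4 kcal/mol, which counts as about the same, both in electronic energy in the gas phase.

The remaining two levels share a name and differ in basis set. With the first of them, set against B3LYP-D3(BJ)/def2-SVP, ωB97X-D/def2-SVP//B3LYP-D3(BJ)/def2-SVP raises the barrier, counted from the separated molecules, by 3.0 kcal/mol, both in electronic energy in the gas phase. The other one returns a barrier of 11.0 kcal/mol in electronic energy above the separated molecules at ωB97X-D/6-311+G(d,p)//B3LYP-D3(BJ)/def2-SVP in the gas phase. Here set against B3LYP-D3(BJ)/def2-SVP, ωB97X-D/6-311+G(d,p)//B3LYP-D3(BJ)/def2-SVP raises the barrier, counted from the separated molecules, by 3.3 kcal/mol, both in electronic energy in the gas phase. Outside that comparison, ωB97M-V/def2-TZVP, which benchmarks usually find more accurate, gives this step a barrier of 11.2 kcal/mol and a reaction energy of -43.7 kcal/mol on the same geometries.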